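`[O-][n+]1cc(Nc2ncc(-c3ccncn3)c(-c3ccco3)n2)[cH:4][cH:1][cH:9]1.[CH3:5]`

C9 is a ring carbon right next to the positively charged ring nitrogen, and that nitrogen carries the negatively charged oxygen. C9 bears only a hydrogen, and its other ring neighbour is C1. The ring carbon para to C9 carries an amino nitrogen, which is also bonded to a substituted pyrimidine ring. The step as drawn is `[O-][n+]1cc(Nc2ncc(-c3ccncn3)c(-c3ccco3)n2)[cH:4][cH:1][cH:9]1.[CH3:5]>>[O-][N+]1=CC(Nc2ncc(-c3ccncn3)c(-c3ccco3)n2)=[CH:4][CH:1][C@H:9]1[CH3:5]`. The one bond that forms is C9-C5. The calculation used OrbMol v2, a neural network potential.

The drawing shows an addition of a small carbon radical to a carbon of a six-membered aromatic ring.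

From the structures one would expect the new carbon-carbon bond to more than pay for the disrupted ring. The forecaster reasoned that such a step should have an early transition state with C5 a long distance from C9. The forecaster argued that the oxygen-bearing ring nitrogen should make C9 a good radical acceptor because the spin left after addition would spread over C1 and onward around the ring. The forecaster thought that the amino group and its pyrimidine ring should add stabilisation. The forecaster concluded that the barrier should sit below that for methyl adding to benzene. It reasoned that a step releasing more energy than the benzene case should show a slightly longer forming bond.

How far apart do C9 and C5 stand? The optimised structure has C9-C5 at 2.28 Å at the transition state. The forecast of 2.32 Å for C9-C5 proved 0.04 Å too long, which counts as a hit. Beside the forming bond, the ring shows C9-C1 at 1.40 Å and C1-C4 at 1.37 Å. The substrate ring carries C9-C1 at 1.37 Å at the reactant end of the path and C1-C4 at 1.39 Å. The other side of the step has C9-C5 at 1.53 Å at the product end of the path, with C9-C1 at 1.50 Å and C1-C4 at 1.34 Å.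

How high is the climb? On the energy side, barriers start at the separated molecules and are given as gas-phase electronic energy, where nothing else is named. The calculation puts the step at a barrier of 4.6 kcal/mol. Only one starting conformer was followed. The blind forecast of 6.5 kcal/mol for the barrier proved 1.9 kcal/mol too high, which counts as a hit. For the step as a whole, the calculation has a -31.7 kcal/mol reaction energy, between the separate, relaxed molecules of the two sides. A class correction from DFT has the separated reactants raised by four tenths of a kcal/mol. The potential mimics ωB97M-V/def2-TZVPD.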